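The forecaster's first thought on seeing `C/[CH:6]=[CH:3]/[CH:8]=[CH2:2].c1coc(C[CH:1]=[O:7])n1>>C[C@@H:6]1[CH:3]=[CH:8][CH2:2][C@H:1](Cc2ncco2)[O:7]1` is that a carbonyl group should be a poor partner for a simple alkyl diene.

The step drawn here, read from left to right, is a hetero-Diels-Alder reaction of a diene with a heterodienophile.

Let us name the players on the board. Partner A is `[CH2:2]=[CH:8]/[CH:3]=[CH:6]/C`, which bears C2, C3, C6 and C8, and partner B is `[O:7]=[CH:1]Cc1ncco1`, which bears C1 and O7. C2 is the methylene end of the diene, C6 is the end that bears the methyl group, C1 is the aldehyde carbon and O7 is its oxygen. Two bonds form, C2-C1 and C6-O7, and the ring that closes holds six atoms. C8-C3 rises to a double bond, while C2-C8, C3-C6 and C1-O7 each drop to a single bond.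

Now we follow the forecaster's line of thought. The forecaster reasoned that the oxygen end of the carbonyl group should be electron rich and the carbon end electrophilic. It expected C2-C1, at the unsubstituted terminus, to be the tighter of the two forming bonds. The forecaster argued that the methyl group on C6 should stabilise a partial positive charge at that terminus, so C6-O7 should stay the looser bond. The forecaster judged that the oxazole ring, held off by a methylene, could help the carbonyl carbon only mildly. It expected some relief from trading the carbonyl pi bond for a strong carbon-oxygen single bond, on the mistaken premise that this pi bond is weak, when it is in fact about as strong as that single bond. The forecaster concluded that one bond fairly advanced and one still long would put the transition state around the middle of the path.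

We turn to the saddle point and take the new carbon-carbon contact. The optimised structure has C2-C1 measuring 1.98 Å at the transition state. The forecast of 2.05 Å for C2-C1 was 0.07 Å too long, which counts as a hit. The oxygen side comes next. Here we find C6-O7 measuring 2.11 Å. For this distance, the forecast of 2.45 Å for C6-O7 was 0.34 Å too long. Our yardstick on the board is C2-C1 measuring 1.53 Å at the product end of the path and C6-O7 measuring 1.43 Å.

Distances are one measure, and we can also count electrons shared. By bond order is meant the Wiberg bond order in the IAO basis, at B3LYP-D3(BJ)/def2-SVP. The saddle point carries a C2-C1 bond order of 0.51 at the transition state and a C6-O7 bond order of 0.31. The old diene skeleton shows a C8-C3 bond order of 1.43, a C2-C8 bond order of 1.38 and a C3-C6 bond order of 1.45. The carbonyl bond shows a C1-O7 bond order of 1.43. How far has each new bond come? C2-C1 has made 50% of its change in bond order, and C6-O7 has made 32% of its change in bond order. The two forming bonds have made 41% of their change in bond order on average. The blind forecast that the transition state would be central holds: the transition state is central. The path runs in one stage.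

Now we come to energies. Unless something else is named, barriers are counted from the separated molecules and given in electronic energy, in the gas phase, at ωB97M-V/def2-TZVP//B3LYP-D3(BJ)/def2-SVP. For the whole step the calculation has a -30.3 kcal/mol reaction energy at ωB97M-V/def2-TZVP//B3LYP-D3(BJ)/def2-SVP in the gas phase, in electronic energy, between the separate, relaxed molecules of the two sides. On the orbitals of the two partners, the gap from the HOMO of partner A to the LUMO of partner B at B3LYP-D3(BJ)/def2-SVP, 5.0 eV, is smaller than the gap from the HOMO of partner B to the LUMO of partner A at B3LYP-D3(BJ)/def2-SVP, 6.2 eV. We can also split the cost of reaching the saddle point: the 25.5 kcal/mol of electronic energy to distort partner A, the 16.0 kcal/mol of electronic energy to distort partner B and the electronic interaction energy of -27.4 kcal/mol between them add up to the barrier of 14.1 kcal/mol in electronic energy above the separated molecules at B3LYP-D3(BJ)/def2-SVP in the gas phase.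

What remains on the board is the height of the climb across the methods. On the geometries optimised at B3LYP-D3(BJ)/def2-SVP, the saddle point's and those of the minima on both sides, the barrier in electronic energy above the separated molecules in the gas phase comes to 14.1 kcal/mol at B3LYP-D3(BJ)/def2-SVP, 22.3 kcal/mol at B3LYP/6-31G(d), 15.8 kcal/mol at M06-2X/6-31G(d), 12.0 kcal/mol at PBE0-D3(BJ)/def2-SVP and 19.1 kcal/mol at ωB97M-V/def2-TZVP. The blind forecast of 27.5 kcal/mol for the barrier in electronic energy above the separated molecules at ωB97M-V/def2-TZVP//B3LYP-D3(BJ)/def2-SVP in the gas phase was 8.4 kcal/mol too high.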